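Question: what do the exo and endo paths of the addition of `C=CC=C` to `C=C(SC)C(=O)OC` share, how do their transition states differ, and what goes with the barrier?

The diene `[CH2:3]=[CH:5][CH:1]=[CH2:2]` carries no substituent on any of its four carbons, and its two ends, C2 and C3, are methylene carbons. The dienophile `COC(=O)[C:6](SC)=[CH2:9]` has a bare methylene end at C9. Its other carbon, C6, bears both the ester group and the methylthio group. The reaction as drawn is `[CH2:3]=[CH:5][CH:1]=[CH2:2].COC(=O)[C:6](SC)=[CH2:9]>>COC(=O)[C@:6]1(SC)[CH2:2][CH:1]=[CH:5][CH2:3][CH2:9]1`. Two bonds form, C3-C9 and C2-C6, and they close a six-membered ring. In that ring C5-C1 rises to a double bond, and C3-C5, C1-C2 and C9-C6 each drop to a single bond.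

Both paths make these same bonds, and the fork lies in the orientation of the dienophile. On the endo path the methoxycarbonyl group on the dienophile points towards the diene's two inner carbons, and on the exo path away from them. The exo path ends in `COC(=O)[C@:6]1(SC)[CH2:2][CH:1]=[CH:5][CH2:3][CH2:9]1` and the endo path in `COC(=O)[C@@:6]1(SC)[CH2:2][CH:1]=[CH:5][CH2:3][CH2:9]1`, two drawings that are mirror images, but the hand drawn is arbitrary, as each path gives both enantiomers. Three questions are open. How far has each new bond come at each transition state? What barrier does each path have? Which distance goes with that barrier?

The second half of the first question needs a measure: by bond order is meant the Wiberg bond order in the IAO basis, at B3LYP-D3(BJ)/def2-SVP. Start with the exo path, where the optimised saddle point shows 1.97 Å for C3-C9 and 2.96 Å for C2-C6 at the exo transition state. On this path, C3-C9 has made 50% of its change in bond order, and C2-C6 has made 12% of its change in bond order. Which of the two new bonds has come further? Here, at the exo transition state, C2-C6 is less advanced than C3-C9.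

The endo path gets the same reading, and its saddle point shows 2.07 Å for C3-C9 and 2.50 Å for C2-C6 at the endo transition state. On this path, C3-C9 has made 45% of its change in bond order, and C2-C6 has made 24% of its change in bond order. The same question has this answer: at the endo transition state, C2-C6 is less advanced than C3-C9. As for the place of the saddle point on each path, the transition state is early in both paths.

Now the energies. The setting, unless another is named: electronic energy, ωB97M-V/def2-TZVP//B3LYP-D3(BJ)/def2-SVP, the gas phase, with a barrier measured from the separated molecules. Both paths start from the same two molecules, and in the calculation, from the endo path to the exo path the barrier in electronic energy above the separated molecules at ωB97M-V/def2-TZVP//B3LYP-D3(BJ)/def2-SVP in the gas phase goes up by 1.1 kcal/mol, from 15.9 kcal/mol to 17.0 kcal/mol. The verdict belongs to ωB97M-V/def2-TZVP: the endo path is favoured over the exo path, of the paths computed. Only a minority of the levels tried name the same path. One of the others is the level of the geometries: the barrier in electronic energy above the separated molecules at B3LYP-D3(BJ)/def2-SVP in the gas phase on the exo path, 8.2 kcal/mol, is lower than that on the endo path, 9.5 kcal/mol. For the step as a whole, the reaction energy in electronic energy between the separate, relaxed molecules of the two sides at ωB97M-V/def2-TZVP//B3LYP-D3(BJ)/def2-SVP in the gas phase on the endo path, -48.3 kcal/mol, and that on the exo path, -48.3 kcal/mol, are about the same.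

What separates the two transition states? Take the new bonds one at a time. At C6, the carbon with both groups, C2-C6 at the endo transition state, 2.50 Å, is shorter than that bond at the exo transition state, 2.96 Å, and the share of its change in bond order that C2-C6 has made at the endo transition state, 24%, is larger than that at the exo transition state, 12%. At the methylene end C9, the share of its change in bond order that C3-C9 has made at the endo transition state, 45%, and that at the exo transition state, 50%, are about the same, and C3-C9 at the exo transition state, 1.97 Å, is shorter than that bond at the endo transition state, 2.07 Å.

Does the barrier go along with the C3-C9 distance at the transition state here?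

In this pair the lower barrier in electronic energy above the separated molecules at ωB97M-V/def2-TZVP//B3LYP-D3(BJ)/def2-SVP in the gas phase goes with the longer C3-C9 distance at the transition state.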